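`C[N+:8](=[CH2:5])[N-:3]C(=O)C(F)(F)F.Fc1ccc([C:9]#[CH:2])cc1>>C[N:8]1[CH2:5][C:9](c2ccc(F)cc2)=[CH:2][N:3]1C(=O)C(F)(F)F`

`C[N+:8](=[CH2:5])[N-:3]C(=O)C(F)(F)F.c1ccc([C:9]#[CH:2])nc1>>C[N:8]1[CH2:5][C:9](c2ccccn2)=[CH:2][N:3]1C(=O)C(F)(F)F`

Taken from left to right as drawn, each of the two reactions is a 1,3-dipolar cycloaddition of an azomethine imine to an alkyne.

One group is swapped between the two drawings: C9 carries a 4-fluorophenyl group in the 4-fluorophenyl member and a 2-pyridyl group in the 2-pyridyl member. The left-hand side of each member has two separate molecules. One is the same in both: an azomethine imine, with the methylene carbon C5 double-bonded to the positive N8, which bears a methyl group. N8 is bonded to the negative N3, which bears a trifluoroacetyl group. The other molecule is a terminal alkyne, with C9 triple-bonded to C2 and a hydrogen on C2. The right-hand side of each member has one molecule, with a five-membered ring of the atoms N3, N8, C5, C9 and C2.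

Two bonds form, C5-C9 and N3-C2. C5-N8 drops to a single bond, C9-C2 drops to a double bond, and the formal charges on N3 and N8 are gone. As drawn, no bond breaks outright.

The changed group stands directly on C9, an atom whose bonds change. On the left-hand side C9 is an alkyne carbon; on the right-hand side it is a ring carbon. Inside the group, the ring nitrogen of the 2-pyridyl group is one ring bond from the carbon attached to C9, and the fluorine of the 4-fluorophenyl group stands on the ring carbon three ring bonds from it.

A reaction energy is, for both members, the difference between the separate, relaxed molecules of the two sides, left-hand side subtracted from right-hand side; neither the kind of energy nor the medium changes: each number is an electronic reaction energy in the gas phase; structures are not part of the comparison: reactants and products are those optimised at B3LYP-D3(BJ)/def2-SVP for both levels; lower means more negative or less positive, and a lower member is named only where the two differ by more than 1.0 kcal/mol.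

At B3LYP/def2-SVP the 4-fluorophenyl member shows a reaction energy of -53.3 kcal/mol, the 2-pyridyl member one of -58.2 kcal/mol; the two differ by 4.9 kcal/mol, with the 2-pyridyl member the lower.

The reaction energies at B3LYP-D3(BJ)/def2-SVP are -61.4 kcal/mol (the 4-fluorophenyl member) and -66.1 kcal/mol (the 2-pyridyl member): the 2-pyridyl member is lower in reaction energy by 4.7 kcal/mol.

Subtracting the 4-fluorophenyl member's reaction energy from the 2-pyridyl member's gives the energy of a formal exchange: the 2-pyridyl member's reaction forwards, the 4-fluorophenyl member's backwards.

The shifts from B3LYP/def2-SVP to B3LYP-D3(BJ)/def2-SVP are -8.1 kcal/mol (the 4-fluorophenyl member) and -7.9 kcal/mol (the 2-pyridyl member); the difference reads -4.9 kcal/mol at B3LYP/def2-SVP and -4.7 kcal/mol at B3LYP-D3(BJ)/def2-SVP and so changes by 0.2 kcal/mol.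

Within the class (263 counted pairs from 257 reactions), the median sizes are 7.6 kcal/mol for the shift of a reaction energy and 0.6 kcal/mol for the change of a difference; in eight pairs out of ten the change stays at 0.9 kcal/mol or less; of 214 pairs with a lower member at B3LYP/def2-SVP, that member is still the lower at B3LYP-D3(BJ)/def2-SVP in 193, the other one in none, and the call is too close in 21; this pair is one of the pairs counted for the class.

If a pair is a new one of this class, take the difference at B3LYP-D3(BJ)/def2-SVP to be its value at B3LYP/def2-SVP: within 0.9 kcal/mol of that value eight times out of ten; the lower member stays the lower in 193 of 214 pairs that can be ranked; single reaction energies are shifted at least twice as much, 7.6 kcal/mol against 0.6 kcal/mol in the median; whether either level is right in itself, these counts do not say.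

Carried over unchanged, this pair's difference would be off by 0.2 kcal/mol, within the 0.9 kcal/mol allowed; at B3LYP/def2-SVP as at B3LYP-D3(BJ)/def2-SVP, the lower reaction energy belongs to the 2-pyridyl member.

How often such an estimate holds was counted on some computed cases of the class; for further cases it may hold less often.

With the geometries unchanged, a better level, ωB97M-V/def2-TZVP, gives reaction energies of -58.2 kcal/mol for the 4-fluorophenyl member and -62.5 kcal/mol for the 2-pyridyl member.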